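Note to self, for later. On seeing the structures, the forecaster thought of the isocyanide carbon as the atom to watch. The drawing comes next, and everything below reads from it: `C1CCC([N+:9]#[C-:6])C1.C[c:5]1[n:4][n:11][c:2](C)[n:8][n:1]1>>C[C@@:5]12/[C:6](=[N:9]\C3CCCC3)[C@@:2](C)([N:11]=[N:4]1)[N:8]=[N:1]2`.

As drawn, from left to right, this step is a [4+1] cycloaddition of an isocyanide to a 1,2,4,5-tetrazine.

Partner A is `[C-:6]#[N+:9]C1CCCC1`, which bears C6 and N9, and partner B is `C[c:5]1[n:4][n:11][c:2](C)[n:8][n:1]1`, which bears N1, C2, N4, C5, N8 and N11. Partner B is a ring of six atoms, four nitrogens and two carbons. C2 and C5 each carry a methyl group and stand opposite each other in that ring, with N8 and N1 on one side and N11 and N4 on the other. Two bonds form, C6-C5 and C6-C2, and both of them start at C6. N1-N8 and N11-N4 each rise to a double bond, while C5-N1, C5-N4, N8-C2 and C2-N11 each drop to a single bond. C6-N9 is drawn as a double bond in the product, and N9 keeps its cyclopentyl group.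

The forecaster pictured C6 as a carbene equivalent that would hand its lone pair to the ring and take density back into its own empty orbital. The forecaster thought the two methyl groups would make the barrier harder to climb. It reasoned that the two ends would stay electronically equivalent. The forecaster expected the cage to cost energy, and it expected the two new single bonds to pay that cost back. That balance should release a moderate amount of energy and place the transition state midway. Both forming bonds should still be long at that point, with one somewhat shorter than the other. The forecaster judged that the reaction would want gentle heating, and that it would not run by itself at room temperature.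

Now the height of the climb. What follows is electronic energy at ωB97M-V/def2-TZVP on geometries from B3LYP-D3(BJ)/def2-SVP in the gas phase wherever nothing else is named, with each barrier counted from the separated molecules. The calculation gives a barrier in electronic energy above the separated molecules at ωB97M-V/def2-TZVP//B3LYP-D3(BJ)/def2-SVP in the gas phase that comes to 17.1 kcal/mol. The blind forecast of 23.0 kcal/mol for the barrier in electronic energy above the separated molecules at ωB97M-V/def2-TZVP//B3LYP-D3(BJ)/def2-SVP in the gas phase lies 5.9 kcal/mol over the calculated value. Over the step as a whole, the balance is a reaction energy in electronic energy between the separate, relaxed molecules of the two sides at ωB97M-V/def2-TZVP//B3LYP-D3(BJ)/def2-SVP in the gas phase that comes to -7.1 kcal/mol.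

Next, the geometry of the saddle point, which has a single imaginary frequency of 313i cm-1. Take the new bond to C5 to begin with: the optimised structure has a C6-C5 distance of 2.05 Å at the transition state. The forecast of 2.30 Å for C6-C5 is 0.25 Å longer than the calculated value. The finished bond comes to a C6-C5 distance of 1.57 Å at the product end of the path. Then the new bond to C2, with a C6-C2 distance of 1.94 Å at the transition state. The forecast of 2.15 Å for C6-C2 is 0.21 Å longer than the calculated value. This bond finishes at a C6-C2 distance of 1.61 Å at the product end of the path.

Now the electrons. The bond orders are of Wiberg's kind, in the IAO basis and the charges are IAO charges, at B3LYP-D3(BJ)/def2-SVP. Charge moves between the partners: partner A has given up 0.22 e of charge at the transition state, and partner B has taken up 0.22 e of charge at the transition state. On the attacking atom, the calculation has C6 with a charge of -0.14 e at the reactant end of the path and C6 with a charge of 0.08 e at the transition state. Inside the ring, the two nitrogen pairs show an N1-N8 bond order of 1.57 and an N11-N4 bond order of 1.64. The old isocyanide bond stands at a C6-N9 bond order of 2.47.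

Last question: how far have the new bonds come? They carry a C6-C5 bond order of 0.37 and a C6-C2 bond order of 0.46. C6-C5 stands at 43% of its change in bond order, and C6-C2 stands at 55% of its change in bond order. The two forming bonds have made 49% of their change in bond order on average, with a synchronicity of 0.88 at the transition state. The blind forecast that the transition state would be central holds: the saddle point is central.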